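Which groups sit on or next to the reacting atoms? The drawing settles that: `[N-:8]=[N+:9]=[O:2].C[Si](C)(C)O[CH:1]=[CH2:5]>>C[Si](C)(C)O[C@@H:1]1[O:2][N:9]=[N:8][CH2:5]1`. On the alkene, C1 carries one hydrogen and a trimethylsilyloxy group, joined through its oxygen. C5, its neighbour, is a methylene end. In the other molecule, O2 and N8 are the two ends of a chain of three atoms; N9 stands between them with a positive formal charge, and N8 carries a negative one.

As drawn, from left to right, this step is a 1,3-dipolar cycloaddition of nitrous oxide to an alkene.

What is each molecule? On the left stand nitrous oxide, `[N-:8]=[N+:9]=[O:2]`, and the alkene with its silicon group, `[CH2:5]=[CH:1]O[Si](C)(C)C`. On the right stands one molecule, `C[Si](C)(C)O[C@H:1]1[CH2:5][N:8]=[N:9][O:2]1`: a five-membered ring of C1, O2, N9, N8 and C5, whose one double bond lies between the two nitrogen atoms.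

Which bonds are new on the product side? Two bonds form, each joining an end of the chain to a carbon of the alkene: O2-C1 forms, and N8-C5 forms.

Which bonds are gone? As drawn, two double bonds are lost: C1-C5 drops to a single bond, and O2-N9 drops to a single bond. The two formal charges are gone as well.

What does the new ring add at C1? C1 becomes a stereocentre, drawn in one configuration.

In this class two molecules become one; for both reaction energies the reactant side's energy is taken off the product side's: a difference between the separate, relaxed molecules of the two sides; the geometries, the harmonic frequencies and the energies all come from one level, B3LYP-D3(BJ)/def2-SVP in the gas phase; free energies are for ideal gases at 298.15 K, each species at 1 atm. The electronic reaction energy of this step, -12.5 kcal/mol, becomes 1.8 kcal/mol in free energy: the correction amounts to +14.3 kcal/mol. Two molecules end as one, so free motion has turned into vibration: the entropy term alone comes to +12.4 kcal/mol; the rest of the correction, +1.9 kcal/mol, is zero-point energy and thermal enthalpy. Whatever the class, over 22,021 computed steps in which two molecules become one, the largest with 28 non-hydrogen atoms, around a median of +18.1 kcal/mol, four in five of the corrections lie from +16.1 kcal/mol to +19.7 kcal/mol; for a similar step of a class not counted here: add 18.1 kcal/mol to its electronic reaction energy; margin 2.0 kcal/mol. That margin comes from the classes counted, most of them cycloadditions, and does not hold for every class: many steps that join two molecules add only about 15 kcal/mol. +14.3 kcal/mol is the median correction of 152 counted steps of this one class; four in five of them lie from +13.6 kcal/mol to +15.3 kcal/mol; the step told here stands inside that range. On a further step of the class the estimate of the reaction energy in free energy is its electronic reaction energy plus 14.3 kcal/mol, give or take 1.0 kcal/mol, as far as that range reaches from the median; it is the correction's spread that the margin measures: how accurate the reaction energy is at this level is another matter. Worked on this step, the rule by the count of molecules gives 5.6 kcal/mol; computed: 1.8 kcal/mol; 3.8 kcal/mol apart, outside the count's margin of 2.0 kcal/mol. With the class's median, -12.5 kcal/mol plus 14.3 kcal/mol, the estimate for this step, 1.8 kcal/mol, meets the computed value to the tenth; here the class's rule comes nearer. On the same geometries ωB97M-V/def2-TZVP gives this step an electronic reaction energy of -17.5 kcal/mol. In free energy that makes -3.2 kcal/mol, so the sign there depends on the level.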